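Notes to self on the ring closure `C/[C:3]([N:1]=[CH2:2])=[CH:8]\N>>C[C:3]1=[N:1][CH2:2][CH:8]1N`.

Start with what sits where in `C/[C:3]([N:1]=[CH2:2])=[CH:8]\N`. The reacting atoms form a chain: C2, N1, C3, C8. C2 is a terminal methylene carbon, drawn with a double bond to N1. N1 is singly bonded to C3. C3 carries a methyl group and is drawn with a double bond to C8. C8 carries one hydrogen and an amino group. So the two ends of the chain differ: one is an unsubstituted methylene end, the other is a carbon with nitrogen on it.

In the product `C[C:3]1=[N:1][CH2:2][CH:8]1N` the same chain has become a ring of four atoms, with the methyl group still on C3 and the amino group still on C8. Reading the two drawings against each other gives the list of changes. C8-C2 forms, and that is the only new bond. C3-C8 drops to a single bond. C3-N1 rises to a double bond. C2-N1 drops to a single bond. Nothing breaks outright. At the transition state the reacting atoms form a ring of four atoms.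

Questions to carry along the path. How long is C8-C2 at the points where the energy is near its top, and what bond order does it have there? Where in the stretch of bond change does the transition state lie? How high is the barrier? Does the path run in one go or with a stop on the way?

Two conventions are needed for what comes next. On the bonding side, by bond order is meant the Wiberg bond order in the IAO basis, by charge the IAO charge. On the energy side, barriers are counted from the minimum at the reactant end of the path; unless something else is named they are given in electronic energy, in the gas phase, at B3LYP-D3(BJ)/def2-SVP.

Now walk from the reactant end. The thing to watch is the distance between the two chain ends, C8 and C2, and what bond order goes with it. Looking at a point in the middle of the stretch, at 49% of the stretch of the path in which the bonds change the electronic energy at B3LYP-D3(BJ)/def2-SVP in the gas phase is 30.9 kcal/mol above the minimum at the reactant end of the path, with C8-C2 at 2.15 Å (bond order 0.47).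

Where is the top from here? According to the calculation, the transition state lies at 54% of the stretch of the path in which the bonds change. As a verdict on its position, judged by how far the bond changes have come, the transition state is central. For the new bond itself, C8-C2 reaches half of its change at 52% of the stretch of the path in which the bonds change.

How high is that top? The path's own level yields a barrier of 31.3 kcal/mol in electronic energy above the minimum at the reactant end of the path at B3LYP-D3(BJ)/def2-SVP in the gas phase. A single-point energy on the same geometries yields a barrier of 29.8 kcal/mol in electronic energy above the minimum at the reactant end of the path at ωB97M-V/def2-TZVP//B3LYP-D3(BJ)/def2-SVP in the gas phase.

On the question of stops along the way, the path runs in one stage.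

Past the saddle point, the same two things are worth checking again on the product side: the distance between the ring-closing carbons and the energy that goes with it. On that side, at 74% of the stretch of the path in which the bonds change the electronic energy at B3LYP-D3(BJ)/def2-SVP in the gas phase is 25.5 kcal/mol above the minimum at the reactant end of the path, with C8-C2 at 1.89 Å (bond order 0.77).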